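The reaction as drawn is `Clc1c[c:7]c(OC[CH:2]=[CH2:5])c(/N=C/c2c(c3cc(Br)ccc3oc2)=O)c1>>C(/c1coc2ccc(Br)cc2c1=O)=N\c1c2[c:7]([CH2:5][CH:2]CO2)cc(c1)Cl`. C7 is a ring carbon that bears no hydrogen and carries the unpaired electron. One of its ring neighbours bears the allyloxy oxygen, and the next carbon round that ring bears the imine nitrogen. From the oxygen the chain runs through a methylene group to C2, which is double-bonded to C5, the terminal methylene carbon. The chlorine stands on the same ring, and the bromine on the fused bicyclic part of the molecule. In the drawing, C5-C7 forms and C5-C2 drops to a single bond, and C2 in the product carries the unpaired electron. The drawing shows an attack of an aryl radical on an allyl group that closes a six-membered ring. How close do C5 and C7 stand at the saddle point, and what has become of the double bond C5-C2 there? How high does the barrier lie, and where does the step finish? The drawn double bond appears in the calculation with C5-C2 at 1.32 Å at the path's start. The computed saddle point places C5-C7 at 2.33 Å at the saddle, beside C5-C2 of length 1.34 Å at the saddle point. In the closed ring the optimised structure has a C5-C7 separation of 1.51 Å in the path's last minimum, beside C5-C2 of length 1.48 Å at the product end of the path. The structures and energies come from the neural network potential OrbMol v2. Now the energies: the zero is the reactant-side minimum, in gas-phase electronic energy. The climb comes out as a barrier of 7.2 kcal/mol. The balance of the step is a -38.5 kcal/mol reaction energy from the first minimum to the last. The path started from one starting conformer. The potential stands in for ωB97M-V in def2-TZVPD.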